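In `CC(C)[N:6]=[N+:3]=[N-:8].N#C[C:1]#[C:5]C#N>>CC(C)[n:6]1[n:3][n:8][c:5](C#N)[c:1]1C#N`, two bonds have to be made, N6-C1 and N8-C5, and none is drawn as broken. The azide chain runs from N6, which carries the isopropyl group, through N3 to N8. The alkyne carbons C1 and C5 each carry a cyano group. Both carbons and all three nitrogens end up in a ring of five atoms in the product, where N3-N8 and C1-C5 remain as ring bonds. As drawn, from left to right, this step is a 1,3-dipolar cycloaddition of an azide to an alkyne. The saddle point and the minima on both sides were optimised at B3LYP-D3(BJ)/def2-SVP; every other level named below is a single point on those structures. How high does the saddle point lie, and how far does that number differ from level to level? The setting, unless another is named: electronic energy, B3LYP-D3(BJ)/def2-SVP, the gas phase, with a barrier measured from the separated molecules.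

The shifts come before the barriers themselves, and one basis set after another comes at the start. The opening change is one of basis set alone: in electronic energy in the gas phase, the change from B3LYP-D3(BJ)/def2-SVP to B3LYP-D3(BJ)/6-31G(d)//B3LYP-D3(BJ)/def2-SVP moves the barrier, counted from the separated molecules, by 0.6 kcal/mol: the two values count as about the same. A second change of basis set alone is next: in electronic energy in the gas phase, the change from B3LYP-D3(BJ)/def2-SVP to B3LYP-D3(BJ)/def2-TZVP//B3LYP-D3(BJ)/def2-SVP raises the barrier, counted from the separated molecules, by 3.2 kcal/mol. Then the basis set stays and another functional enters: in electronic energy in the gas phase, the change from B3LYP-D3(BJ)/def2-SVP to PBE0-D3(BJ)/def2-SVP//B3LYP-D3(BJ)/def2-SVP lowers the barrier, counted from the separated molecules, by 1.1 kcal/mol. The remaining two levels differ from the geometry's own in both functional and basis set. For the first of them, in electronic energy in the gas phase, the change from B3LYP-D3(BJ)/def2-SVP to ωB97X-D/6-311+G(d,p)//B3LYP-D3(BJ)/def2-SVP raises the barrier, counted from the separated molecules, by 4.2 kcal/mol. For the second, in electronic energy in the gas phase, the change from B3LYP-D3(BJ)/def2-SVP to ωB97X-D/def2-TZVP//B3LYP-D3(BJ)/def2-SVP raises the barrier, counted from the separated molecules, by 6.1 kcal/mol.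

The barriers themselves come in the same order of levels, with the geometry's own level at the head. One set of structures, the saddle point and the minima on both sides as optimised at B3LYP-D3(BJ)/def2-SVP, gives a barrier in electronic energy above the separated molecules in the gas phase of 9.4 kcal/mol at B3LYP-D3(BJ)/def2-SVP, 8.8 kcal/mol at B3LYP-D3(BJ)/6-31G(d), 12.6 kcal/mol at B3LYP-D3(BJ)/def2-TZVP, 8.3 kcal/mol at PBE0-D3(BJ)/def2-SVP, 13.6 kcal/mol at ωB97X-D/6-311+G(d,p) and 15.5 kcal/mol at ωB97X-D/def2-TZVP.

What remains is the energy between the two sides of the step, again in the same order of levels. The geometry's own level yields a reaction energy that comes to -71.5 kcal/mol in electronic energy between the separate, relaxed molecules of the two sides at B3LYP-D3(BJ)/def2-SVP in the gas phase. The two single points with a change of basis set alone yield a reaction energy that comes to -72.3 kcal/mol in electronic energy between the separate, relaxed molecules of the two sides at B3LYP-D3(BJ)/6-31G(d)//B3LYP-D3(BJ)/def2-SVP in the gas phase and a reaction energy that comes to -65.0 kcal/mol in electronic energy between the separate, relaxed molecules of the two sides at B3LYP-D3(BJ)/def2-TZVP//B3LYP-D3(BJ)/def2-SVP in the gas phase. The single point with the other functional and the same basis set yields a reaction energy that comes to -81.6 kcal/mol in electronic energy between the separate, relaxed molecules of the two sides at PBE0-D3(BJ)/def2-SVP//B3LYP-D3(BJ)/def2-SVP in the gas phase. The two remaining levels yield a reaction energy that comes to -75.9 kcal/mol in electronic energy between the separate, relaxed molecules of the two sides at ωB97X-D/6-311+G(d,p)//B3LYP-D3(BJ)/def2-SVP in the gas phase and a reaction energy that comes to -74.3 kcal/mol in electronic energy between the separate, relaxed molecules of the two sides at ωB97X-D/def2-TZVP//B3LYP-D3(BJ)/def2-SVP in the gas phase.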